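`C[n:1]1[n:6][n:4][c:9](-c2ccc(-c3ccco3)cc2)[n:3]1`

How far does the barrier of this tetrazole's step depend on the kind of calculation, and what do I allow for on a next step of this class?

Let us start from the bonds C9-N4 and N1-N6, in the reaction as drawn: `C[n:1]1[n:6][n:4][c:9](-c2ccc(-c3ccco3)cc2)[n:3]1>>C[N-:1][N+:3]#[C:9]c1ccc(-c2ccco2)cc1.[N:6]#[N:4]`. The step drawn here, read from left to right, is a loss of dinitrogen from a 2-substituted tetrazole to a nitrile imine. Both of those bonds break, and no bond has to be made between atoms that were apart at the outset.

The reactant, `C[n:1]1[n:6][n:4][c:9](-c2ccc(-c3ccco3)cc2)[n:3]1`, is a five-membered ring of four nitrogens and one carbon. Within it, N1 is joined to N3 and N6, N6 to N4, N4 to C9, and C9 to N3. N1 carries the methyl group. C9 carries a benzene ring, and at the position opposite that link the benzene ring carries a furan ring, attached through the furan carbon next to its oxygen.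

Breaking C9-N4 and N1-N6 cuts the five-membered ring in two places. N6 and N4 leave as dinitrogen, `N#N`, with a triple bond between them. The rest is the open chain `C[N-:1][N+:3]#[C:9]c1ccc(-c2ccco2)cc1`, in which C9 and N3 are drawn with a triple bond; N3 bears a formal positive charge, and N1 bears a formal negative charge.

On geometries from B3LYP-D3(BJ)/def2-SVP throughout: electronic energies in the gas phase, with barriers from the reactant at its lowest located minimum. This step's barrier is 44.1 kcal/mol at B3LYP/def2-SVP and 43.9 kcal/mol at B3LYP-D3(BJ)/def2-SVP: it moves by -0.2 kcal/mol. The median move among 274 steps of its class computed alike is -0.1 kcal/mol; eight of ten of those steps lie between -0.5 kcal/mol and +0.3 kcal/mol: this step lies inside that span. The class's median move, -0.1 kcal/mol, is slight, and the allowance is what counts; the barrier at B3LYP-D3(BJ)/def2-SVP of a next step computed alike is estimated by its barrier at B3LYP/def2-SVP with the class's median added, give or take 0.4 kcal/mol: of the steps counted, eight of ten or more bear that out. Before anything is added, this step's two barriers stand 0.2 kcal/mol apart; the class's median added gives a sum of 44.0 kcal/mol, 0.1 kcal/mol away: within the allowance. This step is itself among the 274 steps counted.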